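`N/[C:5](N[CH:4]=O)=[CH:9]\O`

Which of the bonds C9-H4, C5-C4, C4-H4 and C5-C9 have to be made, which broken, and which changed in `N/[C:5](N[CH:4]=O)=[CH:9]\O>>N[C:5]1([CH2:9]O)N[C:4]1=O`? The steps of one class all share one pattern of changing bonds between the same elements; in this step a carbon-carbon bond forms, a carbon-hydrogen bond forms, a carbon-hydrogen bond breaks and a carbon-carbon double bond becomes a single bond; the members are steps that start from one molecule, taken from a public data set and computed anew. In the steps of one class the same bonds change and the same ones share an atom; the members have at most 9 non-hydrogen atoms. Read the left side with me. You have an open chain built around the double bond between C5 and C9. C5 carries an amino group and a second nitrogen, and that second nitrogen carries a formyl group. The formyl carbon is C4, with a doubly bonded oxygen and H4 on it. C9 carries a hydroxyl group and one hydrogen. Where does H4 go? The C4-H4 bond breaks and the C9-H4 bond forms, which takes H4 from the formyl carbon over to C9. What happens to C4, once it has lost H4? The C5-C4 bond forms, and C5-C9 drops to a single bond. At the saddle point the reacting atoms form a ring of four atoms. And what is new on the right? You now see a three-membered ring of C5, C4 and the nitrogen between them, with C4 as its carbonyl carbon. C5 bears the amino group and C9, and C9 is now a hydroxymethyl group. Electronic energies in the gas phase, barriers from the minimum at the reactant end of the path; both levels on geometries from B3LYP-D3(BJ)/def2-SVP. 95.9 kcal/mol at B3LYP/def2-SVP, 95.7 kcal/mol at B3LYP-D3(BJ)/def2-SVP: this step's barrier moves by -0.2 kcal/mol between the two. Among the 53 steps of its class computed alike the median move is +0.1 kcal/mol; between -0.6 kcal/mol and +0.7 kcal/mol lie eight of ten: this step lies inside that span. In the median the class hardly moves, by +0.1 kcal/mol: what matters is the allowance; for a next step computed alike expect the barrier at B3LYP-D3(BJ)/def2-SVP within 0.7 kcal/mol of its barrier at B3LYP/def2-SVP plus the class's median: eight of ten or more of the counted steps lay inside. Taken as it is, this step's barrier at B3LYP/def2-SVP misses the one at B3LYP-D3(BJ)/def2-SVP by 0.2 kcal/mol; with the median added the sum reads 96.0 kcal/mol and misses by 0.3 kcal/mol: within the allowance; for this one step adding the median widens the miss. The 53 steps counted include this step.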